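`COc1ccc([N:5]2[CH2:6][C:1]2(C#N)C#N)cc1>>COc1ccc([N+:5](=[CH2:6])[C-:1](C#N)C#N)cc1`

`N#C[C:1]1(C#N)[CH2:6][N:5]1c1ccncc1>>N#C[C-:1](C#N)[N+:5](c1ccncc1)=[CH2:6]`

The two reactions drawn here belong to one class: read from left to right, each is a ring opening of an aziridine to an azomethine ylide.

What stays the same in the 4-methoxyphenyl member and the 4-pyridyl member is the three-membered ring and everything on its two carbons. The ring is made of N5, C1 and C6. C6 is a plain methylene carbon with two hydrogens. C1 carries two cyano groups and no hydrogen. N5 carries one aromatic ring and no hydrogen.

The bond work is the same in both members. C1-C6 breaks, and no bond forms between atoms that were apart. N5-C6 rises to a double bond. N5 stays joined to C1 by a single bond.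

The one group that changes is the aromatic ring on N5. In the 4-methoxyphenyl member it is a benzene ring with a methoxy group on the carbon opposite the point where N5 is attached. In the 4-pyridyl member it is a pyridine ring with its nitrogen in that opposite position. This group sits directly on N5, a reacting atom, and N5 is bonded to both ends of the breaking bond.

Each product is an open chain of three atoms, C6, N5 and C1. C6 is a terminal methylene group, double-bonded to N5. N5 keeps the aromatic ring and bears a formal positive charge. C1 keeps the two cyano groups and bears a formal negative charge.

Both kinds of energy are computed on one set of geometries, optimised at B3LYP-D3(BJ)/def2-SVP, with the harmonic frequencies from there; the barriers are given at B3LYP-D3(BJ)/def2-SVP, in the gas phase, all of them; a gap is called only where it is larger than 1.0 kcal/mol; a barrier means, for both members, the height above the reactant at its lowest located minimum; a free energy here means 298.15 K and an ideal gas at 1 atm for every molecule.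

In electronic energy, the 4-methoxyphenyl member has a barrier of 23.8 kcal/mol and the 4-pyridyl member one of 25.2 kcal/mol, a gap of 1.4 kcal/mol with the 4-methoxyphenyl member as the lower.

In free energy the barrier is 22.3 kcal/mol for the 4-methoxyphenyl member and 23.5 kcal/mol for the 4-pyridyl member: the 4-methoxyphenyl member has the lower barrier, by 1.2 kcal/mol.

Going from electronic energy to free energy, the barrier of the 4-methoxyphenyl member moves by -1.5 kcal/mol, that of the 4-pyridyl member by -1.7 kcal/mol: the gap (the 4-pyridyl member's barrier less the 4-methoxyphenyl member's) goes from +1.4 kcal/mol to +1.2 kcal/mol and so moves by 0.2 kcal/mol.

For the 90 pairs counted in this class, which 50 reactions make up, a gap moves by 0.1 kcal/mol in the median where a barrier moves by 1.6 kcal/mol (sizes alone), and by 0.2 kcal/mol or less in eight pairs of ten; the order that is called in electronic energy, in 16 pairs, stands in free energy in 14, is turned round in none and is too close to call in 2; the count takes in this pair too.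

Turning to a further pair of the class, the gap in free energy is usually found within 0.2 kcal/mol of the gap in electronic energy; the barriers themselves move at least twice as far: 1.6 kcal/mol in the median against 0.1 kcal/mol; the 0.2 kcal/mol comes from the spread of the gaps' moves and says nothing of the error of the harmonic treatment.

The gap of this pair moves by 0.2 kcal/mol, which lies within the 0.2 kcal/mol that covers eight cases of ten; the 4-methoxyphenyl member has the lower barrier in electronic energy and in free energy alike: the order holds.

How often such an estimate holds was counted on some computed cases of the class; for further cases it may hold less often.

The electronic barriers are better taken from ωB97M-V/def2-TZVP, which on the same geometries gives 31.7 kcal/mol for the 4-methoxyphenyl member and 33.5 kcal/mol for the 4-pyridyl member.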